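`C[C@@H:9]1[CH:8]=[C:4](c2cccc(F)c2)[CH2:3][C:6](=O)[O:1]1`

C3-C6 and C9-O1 are the two bonds that have to break here, and no bond forms between atoms that are apart in the reactant. In the same step C3-C4 rises to a double bond, C8-C9 rises to a double bond, O1-C6 rises to a double bond, and C4-C8 drops to a single bond. The whole change is written `C[C@@H:9]1[CH:8]=[C:4](c2cccc(F)c2)[CH2:3][C:6](=O)[O:1]1>>C/[CH:9]=[CH:8]\[C:4](c1cccc(F)c1)=[CH2:3].O=[C:6]=[O:1]`.

The reactant, `C[C@@H:9]1[CH:8]=[C:4](c2cccc(F)c2)[CH2:3][C:6](=O)[O:1]1`, is a six-membered cyclic ester. Its ring runs from O1 through C6, C3, C4, C8 and C9 and back to O1. C6 is the carbonyl carbon: it carries the exocyclic oxygen and is joined to the ring oxygen O1. C3 is a methylene group between C6 and C4. C4 and C8 are the two carbons of the ring's double bond; C4 carries a phenyl ring with fluorine at its meta position, and C8 carries one hydrogen. C9 is the stereogenic centre of the reactant; it carries a methyl group and one hydrogen and is joined to O1.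

Two molecules come out of the ring. One is the conjugated diene `[CH2:3]=[C:4](/[CH:8]=[CH:9]\C)c1cccc(F)c1`, whose four-carbon chain runs C3, C4, C8, C9. C3 is its methylene end and keeps both of its hydrogens. The fluorophenyl group stays on C4, an inner carbon of the chain, with the fluorine still meta. The methyl group stays on C9 at the other end of the chain, where it stands cis to C4 across the C8-C9 double bond as drawn, and C9 is a stereogenic centre no longer. The other molecule is carbon dioxide, `O=[C:6]=[O:1]`, made of C6, O1 and the former carbonyl oxygen; it carries none of the ring's substituents.

This reaction's class has a card, which rests on 55 reactions of our own computing; each is, as drawn, a retro-hetero-Diels-Alder loss of carbon dioxide from a 3,6-dihydro-2-pyranone to a diene, and has a path that joins its two ends; all of them are computed here along the path that forms the new stereogenic double bond in the (Z) form, and start from a 3,6-dihydro-2-pyranone with groups at position 6 and on the double bond; of this reaction the same holds, and the card was counted without it. The level is ωB97M-V/def2-TZVP//B3LYP-D3(BJ)/def2-SVP in the gas phase, the energies are electronic, and a barrier counts from the minimum at the reactant end of the path. The card's median barrier, 46.4 kcal/mol, serves as the estimate for this reaction; eight of ten of the card's barriers lie between 42.1 kcal/mol and 50.2 kcal/mol. How far such an estimate carries, the members show: left out in turn and given the median of the others, they are missed by 2.9 kcal/mol on the mean; for 31% of them the estimate lies within two kcal/mol. Calculated, this reaction's barrier is 46.2 kcal/mol. Against the card's middle eight tenths this barrier lies inside the span. The estimate came out 0.2 kcal/mol too high, a miss smaller than the card's mean error of 2.9 kcal/mol. At the saddle point, for C3-C6 eight of ten of the card's reactions have 1.72 Å to 1.79 Å; their median, the estimate, is 1.76 Å, and the calculation gives 1.72 Å, 0.04 Å from it; for C9-O1 eight of ten of the card's reactions have 2.19 Å to 2.29 Å; their median, the estimate, is 2.25 Å, and the calculation gives 2.29 Å, 0.04 Å from it. By how far its bonds have changed, this is a central transition state.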